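Student: I have a nitrile oxide and an alkyne in front of me; how high is the barrier between them, and where along the path does the transition state lie?

Tutor: Let us take it slowly and start at the reactant end of the path, with the two molecules as they are drawn on the left of this scheme: `FC(F)(F)c1cccc([C:4]#[N+:8][O-:3])c1.[CH:1]#[CH:6]>>FC(F)(F)c1cccc(-[c:4]2[n:8][o:3][cH:6][cH:1]2)c1`.

Read the left side atom by atom. The benzene ring carries a trifluoromethyl group and, in the meta position to it, a chain of three atoms: C4, N8 and O3. C4 is bonded to the benzene ring and joined to N8 by a triple bond. N8 carries a positive formal charge, and O3, at the end of the chain, carries a negative one. The second molecule has two carbons, C1 and C6, joined by a triple bond, with one hydrogen on each.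

Now the right side. The benzene ring and its trifluoromethyl group are still there, and beside them stands a new five-membered ring with an oxygen and a nitrogen next to each other. Walk round this ring and you pass C4, N8, O3, C6 and C1, and then C4 again. Two bonds form, C4-C1 and O3-C6, one at each end of the chain. The bonds C4-N8 and C1-C6, drawn triple on the left, are ring bonds on the right, and N8-O3 stays in the ring as well.

The step drawn here, read from left to right, is a 1,3-dipolar cycloaddition of a nitrile oxide to an alkyne.

What lies between the two sides is what you asked about, and for that we need a common footing. Energies are given in electronic energy at B3LYP-D3(BJ)/def2-SVP in the gas phase and a barrier is counted from the complex of the two partners, unless something else is named. Also, bond orders are Wiberg bond orders in the IAO basis.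

Where does the transition state lie? 24% of the stretch of the path in which the bonds change lies before the transition state.

How high is it? The calculation gives a barrier of 16.2 kcal/mol at B3LYP-D3(BJ)/def2-SVP in the gas phase, in electronic energy, above the complex of the two partners. Beside it stands a barrier of 18.6 kcal/mol at ωB97M-V/def2-TZVP//B3LYP-D3(BJ)/def2-SVP in the gas phase, in electronic energy, above the complex of the two partners.

How far have the two forming bonds come at that saddle point? Early or late is judged here by the bond orders: on average the two forming bonds have come 19% of their way at the transition state (early under 40%, late over 60%), which makes it early; the place on the way, in per cent of the stretch, is a second measure. The path has a single stage.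

Now stay with C4-C1 and O3-C6, and read their distances and bond orders at a point beyond the saddle. At 48% of the stretch of the path in which the bonds change, the electronic energy at B3LYP-D3(BJ)/def2-SVP in the gas phase is 4.5 kcal/mol above the complex of the two partners, with C4-C1 at 1.90 Å (bond order 0.68), O3-C6 at 2.12 Å (0.50).

Keep to the same two atom pairs, C4-C1 and O3-C6, for one point more. At 100% of that stretch the energy is -70.2 kcal/mol, with C4-C1 at 1.47 Å (bond order 1.18), O3-C6 at 1.44 Å (1.08).

At 100% of that stretch the path is not yet at its end: the energy there lies 7.1 kcal/mol above the minimum at the product end of the path. The step has a reaction energy of -77.3 kcal/mol at B3LYP-D3(BJ)/def2-SVP in the gas phase, in electronic energy, between the minima at the two ends of the path.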